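The bonds that have to be made and broken carry their atom labels in the reaction as drawn: `[CH2:5]=[N+:1]=[N-:3].C/[CH:8]=[N:9]/c1ccc([N+](=O)[O-])cc1>>C[C@H:8]1[CH2:5][N:1]=[N:3][N:9]1c1ccc([N+](=O)[O-])cc1`. The step drawn here, read from left to right, is a 1,3-dipolar cycloaddition of a diazo compound to an imine. Two bonds form, C5-C8 and N3-N9. No bond is lost outright in the drawing: C5-N1 drops to a single bond, and C8-N9 drops to a single bond. On the left stands diazomethane, a chain of three heavy atoms. Its methylene carbon C5 is double-bonded to N1, which carries a formal positive charge, and N1 is double-bonded to the terminal N3, which carries a formal negative charge. The partner is an imine, drawn as the E isomer. Its carbon C8 bears a methyl group and one hydrogen, and its nitrogen N9 bears a phenyl ring with a nitro group para to N9. On the right stands one molecule, a triazoline with a five-membered ring of C8, C5, N1, N3 and N9, in that order, with N9 joined back to C8. N1 and N3 are joined by a double bond and carry no formal charge there. C5 is a ring methylene between C8 and N1. C8 is a stereocentre, drawn in one configuration, and N9 is bonded to N3, C8 and the aryl ring. Electronic energies in the gas phase are used throughout; reaction energies are differences between the separate, relaxed molecules of the two sides; one set of geometries, optimised at B3LYP-D3(BJ)/def2-SVP, serves both levels. This step's reaction energy is -26.2 kcal/mol at M06-2X/def2-TZVP and -28.5 kcal/mol at ωB97M-V/def2-TZVP, a shift of -2.3 kcal/mol. Within the class, over 68 counted steps, the median shift is -3.7 kcal/mol, with eight of ten between -4.2 kcal/mol and -2.9 kcal/mol; among those counted, this step lies over that span. On a further step of the class, the estimate of the reaction energy at ωB97M-V/def2-TZVP is the value at M06-2X/def2-TZVP less 3.7 kcal/mol; the margin is 0.8 kcal/mol (how far the span above reaches from its median); that margin is on the change of level alone. Worked on this step, -26.2 kcal/mol less 3.7 kcal/mol makes -29.9 kcal/mol; the value computed at ωB97M-V/def2-TZVP is -28.5 kcal/mol; the difference, 1.4 kcal/mol, is outside the margin.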